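How high is the barrier of the step drawn below, how long are its two forming bonds at the transition state, and where on the path does that transition state stand? The forecaster could see the structures and the bonds that change, and it could see no number of the calculation. The step as drawn is `CS(=O)(=O)[N:5]=[N+:8]=[N-:3].c1cncc([C:1]#[CH:4])c1>>CS(=O)(=O)[n:5]1[n:8][n:3][c:1](-c2cccnc2)[cH:4]1`. As drawn, from left to right, this step is a 1,3-dipolar cycloaddition of an azide to an alkyne. Partner A is `CS(=O)(=O)[N:5]=[N+:8]=[N-:3]`, which bears N3, N5 and N8, and partner B is `[CH:4]#[C:1]c1cccnc1`, which bears C1 and C4.

In partner A a sulfonyl group stands on N5, N5 is joined to N8, and N8 is joined to N3. In partner B a triple bond joins C1 and C4; C1 carries the pyridine ring and C4 carries a hydrogen. N5-C4 and N3-C1 form in the same step. The product holds a ring of five atoms, three nitrogens and two carbons.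

The forecaster reasoned that the sulfonyl group would lower the empty orbitals of partner A and make it a better match for an alkyne than an alkyl azide. The forecaster expected a barrier below that of a plain alkyl azide with a plain alkyne. The forecaster reasoned that an approaching nitrogen would reach the hydrogen-bearing C4 most easily. N3 would have to approach C1 against the pyridine ring, so N5-C4 should be the shorter bond at the saddle point and N3-C1 should be the longer one. The forecaster judged that both partial bonds would be short enough to call the transition state central.

On the energy side, energies are given in electronic energy with zero-point energy at ωB97M-V/def2-TZVP//B3LYP-D3(BJ)/def2-SVP in the gas phase and a barrier is counted from the separated molecules, unless something else is named. The climb to the saddle point comes out as a barrier of 21.6 kcal/mol at ωB97M-V/def2-TZVP//B3LYP-D3(BJ)/def2-SVP in the gas phase, in electronic energy with zero-point energy, above the separated molecules. The blind forecast of 21.0 kcal/mol for the barrier in electronic energy with zero-point energy above the separated molecules at ωB97M-V/def2-TZVP//B3LYP-D3(BJ)/def2-SVP in the gas phase was 0.6 kcal/mol too low, which counts as a hit. For the overall change, the calculation has a reaction energy of -62.1 kcal/mol at ωB97M-V/def2-TZVP//B3LYP-D3(BJ)/def2-SVP in the gas phase, in electronic energy with zero-point energy, between the separate, relaxed molecules of the two sides. The path runs in one stage. Between the frontier orbitals of the two partners, the gap from the HOMO of partner B to the LUMO of partner A at B3LYP-D3(BJ)/def2-SVP, 4.8 eV, is smaller than the gap from the HOMO of partner A to the LUMO of partner B at B3LYP-D3(BJ)/def2-SVP, 6.8 eV.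

Turning to the new bonds, the optimised saddle point has N5-C4 measuring 2.14 Å at the transition state. The forecast of 2.12 Å for N5-C4 was 0.02 Å too short, which counts as a hit. On the pyridine side of the ring, the same structure has N3-C1 measuring 2.24 Å. The forecast of 2.30 Å for N3-C1 was 0.06 Å too long, which counts as a hit. In the closed ring, the two bonds stand at N5-C4 measuring 1.36 Å at the product end of the path and N3-C1 measuring 1.38 Å.

To say how far the bonds have come, the charges are IAO charges and the bond orders are of Wiberg's kind, in the IAO basis, at B3LYP-D3(BJ)/def2-SVP. The forming bonds show N5-C4 with a bond order of 0.29 at the transition state and N3-C1 with a bond order of 0.28. Inside the two partners, the same structure carries N8-N3 with a bond order of 2.19 and C4-C1 with a bond order of 2.47. Across the two molecules, partner A has taken up 0.04 e of charge at the transition state, and partner B has given up 0.04 e of charge at the transition state. Atom by atom, the calculation has N5 with a charge of -0.53 e at the reactant end of the path and N5 with a charge of -0.45 e at the transition state. Its partner in the new bond shows C4 with a charge of -0.22 e at the reactant end of the path and C4 with a charge of -0.16 e at the transition state. For the progress of each new bond, N5-C4 stands at 24% of its change in bond order, and N3-C1 stands at 22% of its change in bond order. The two forming bonds have made 23% of their change in bond order on average. The blind forecast that the transition state would be central does not hold: the saddle point is early.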